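In both reactions the alkene `C/C=C/OC(F)(F)F` meets a peroxy acid, and the reacting atoms carry the same labels. For the methyl member the step is drawn as `C/[CH:9]=[CH:6]/OC(F)(F)F.C[C:4](=[O:10])[O:2][OH:3]>>C[C@H:9]1[C@H:6](OC(F)(F)F)[O:3]1.C[C:4]([OH:10])=[O:2]`. C9-O3 and C6-O3 form, O3-H3 and O3-O2 break, and H3-O10 forms.

The one change lies in the group on C4: methyl in `C[C:4](=[O:10])[O:2][OH:3]`, 4-chlorophenyl in `[O:10]=[C:4]([O:2][OH:3])c1ccc(Cl)cc1`. C4 keeps O2 and O10 as its neighbours throughout, so the group stands on an atom that gains and loses no neighbour, directly next to two atoms that do. The alkene carbons C9 and C6 lie beyond O3, at the other end of the reacting atoms.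

What does the exchange do to the barrier? Do the bonds at O2 and O10 stand differently at the transition state? Do C9 and C6 register the change at all?

Unless something else is named, an energy here is an electronic energy at ωB97M-V/def2-TZVP on geometries from B3LYP-D3(BJ)/def2-SVP in the gas phase and a barrier is counted from the separated molecules. On the barrier, going from the 4-chlorophenyl member to the methyl member raises the barrier in electronic energy above the separated molecules at ωB97M-V/def2-TZVP//B3LYP-D3(BJ)/def2-SVP in the gas phase by 1.7 kcal/mol, from 22.8 kcal/mol to 24.5 kcal/mol.

Now the two transition states, bond by bond. Bond orders are Wiberg bond orders in the IAO basis, at B3LYP-D3(BJ)/def2-SVP. In the calculation, the transition state is early in both members.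

The inquiry starts at the neighbours of C4, with the bonds at O2 and O10. O3-O2 is further along than H3-O10 at the transition state of the methyl member, and at the transition state of the 4-chlorophenyl member, O3-O2 is further along than H3-O10. O3-O2 can also be set beside O3-H3, the other bond that breaks. O3-O2 is further along than O3-H3 at the transition state of the methyl member, and at the transition state of the 4-chlorophenyl member, O3-O2 is further along than O3-H3.

How does the hydrogen stand between its two oxygens? H3-O10 at the transition state of the methyl member, 1.56 Å, is longer than O3-H3, 1.03 Å, and at the transition state of the methyl member, H3-O10 and O3-H3 are about equally far along. O3-H3 at the transition state of the 4-chlorophenyl member, 1.02 Å, is shorter than H3-O10, 1.59 Å, and at the transition state of the 4-chlorophenyl member, H3-O10 and O3-H3 are about equally far along.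

At the alkene end, does one carbon take up O3 ahead of the other? C9-O3 at the transition state of the methyl member, 2.06 Å, and C6-O3, 2.04 Å, are about the same, and at the transition state of the methyl member, C9-O3 and C6-O3 are about equally far along. C9-O3 at the transition state of the 4-chlorophenyl member, 2.08 Å, and C6-O3, 2.06 Å, are about the same, and at the transition state of the 4-chlorophenyl member, C9-O3 and C6-O3 are about equally far along. Set beside the moving hydrogen, at the transition state of the methyl member, C9-O3 is further along than H3-O10, and C9-O3 is further along than H3-O10 at the transition state of the 4-chlorophenyl member.

Distance by distance and share by share, the two members are about the same in the C9-O3 distance, the C6-O3 distance, the H3-O10 distance, the O3-H3 distance, the O3-O2 distance, the share of its change in bond order that C9-O3 has made, the share of its change in bond order that C6-O3 has made, the share of its change in bond order that H3-O10 has made, the share of its change in bond order that O3-H3 has made and the share of its change in bond order that O3-O2 has made, all at the transition state.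

The step ends in the epoxide `C[C@@H]1O[C@H]1OC(F)(F)F` and a carboxylic acid, and the reaction energy in electronic energy between the separate, relaxed molecules of the two sides at ωB97M-V/def2-TZVP//B3LYP-D3(BJ)/def2-SVP in the gas phase for the 4-chlorophenyl member, -54.8 kcal/mol, and that for the methyl member, -53.8 kcal/mol, are about the same.

Beside the first pair of barriers stands a second: the barrier in electronic energy above the separated molecules at B3LYP-D3(BJ)/def2-SVP in the gas phase for the 4-chlorophenyl member, 11.2 kcal/mol, is lower than that for the methyl member, 12.5 kcal/mol.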